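`COC(OC)[C@@H:7]1[CH:4]=[CH:3][O:6]1`

O6-C7, O6-C3, C4-C7 and C3-C4: which of these bonds are made and which are broken in `COC(OC)[C@@H:7]1[CH:4]=[CH:3][O:6]1>>COC(OC)/[CH:7]=[CH:4]\[CH:3]=[O:6]`?

As drawn, from left to right, this step is a four-electron ring opening of a 2H-oxete.

Let us take the reactant atom by atom. Its ring has four members, O6, C3, C4 and C7, closed through the oxygen. O6 carries single bonds to C3 and to C7 and nothing else. C3 and C4 are joined by the ring's one double bond, and each of them bears one hydrogen. C7 is the saturated ring carbon. It is the one stereocentre drawn, and it bears one hydrogen and, outside the ring, a carbon with two methoxy groups and a hydrogen of its own: a dimethoxymethyl group. Nothing in the molecule carries a formal charge.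

Now the four bonds of your question. O6-C7 breaks; this is the one bond lost, and it opens the ring. No bond appears between two atoms that were unconnected in the reactant: the other three changes are changes of order along the chain that remains, O6, C3, C4, C7. O6-C3 rises to a double bond, which gives an aldehyde group with C3 as its carbon, still bearing its hydrogen. C3-C4 drops to a single bond. C4-C7 rises to a double bond, and C7 is no longer a stereocentre. That new double bond is drawn cis: the aldehyde group on C4 and the dimethoxymethyl group on C7 stand on the same side. The dimethoxymethyl group itself is untouched, and every hydrogen stays on the carbon that bore it. Reactant and product are isomers.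

In this class one molecule passes through the saddle point; level, geometries and harmonic frequencies: B3LYP-D3(BJ)/def2-SVP; an ideal gas, 298.15 K, 1 atm; barriers count from the reactant at its lowest located minimum. A Gibbs free energy of activation adds to the electronic barrier the changes in zero-point energy, thermal enthalpy and, times minus the temperature, entropy. In electronic energy 29.7 kcal/mol, in free energy 27.8 kcal/mol: this reaction's correction comes to -1.9 kcal/mol. The entropy term alone comes to -0.2 kcal/mol: a single molecule keeps its translation and nearly all its rotation on the way to the saddle point. In the 212 reactions counted for this class the median correction is -1.9 kcal/mol, four in five from -2.6 kcal/mol to -1.0 kcal/mol; here it lies inside that range. For a further reaction of the class: its electronic barrier less 1.9 kcal/mol, margin 0.9 kcal/mol: enough in at least four of five counted reactions. For this reaction the median correction gives 27.8 kcal/mol, the computed barrier 27.8 kcal/mol: a gap of 0.0 kcal/mol, inside the margin.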